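What happens to the barrier of this step when the calculation is changed, and what do I allow for on the next step of its kind?

Take the step as drawn: `C[CH:4]([OH:2])[CH:6](C)C[CH:5]=[O:7]>>C[CH:4]=[O:2].C[CH:6]1C[CH:5]1[OH:7]`. The reactant is a hydroxy aldehyde: C4 bears a methyl group, a hydrogen and the hydroxyl group O2-H2, and its neighbour C6 bears a methyl group, a hydrogen and a methylene group, whose other end is the aldehyde carbon C5 with its carbonyl oxygen O7. In this step, as in every member of its class, a carbon-carbon bond forms, a hydrogen-oxygen bond forms, a carbon-carbon bond breaks, a hydrogen-oxygen bond breaks, a carbon-oxygen single bond becomes a double bond and a carbon-oxygen double bond becomes a single bond; the members are steps that start from one molecule, all from two public data sets and recomputed here. Of a structure only the changing bonds, and which of them have an atom in common, decide on membership; 10 non-hydrogen atoms is the largest member's size.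

Two bonds break here: C4-C6 and O2-H2. C4-O2 rises to a double bond, and that end of the chain comes away as acetaldehyde, `C[CH:4]=[O:2]`. Two bonds form: C6-C5 and O7-H2, while C5-O7 drops to a single bond. At the saddle point the reacting atoms C4, C6, C5, O7, H2 and O2 form a ring of six atoms. The other product, `C[CH:6]1C[CH:5]1[OH:7]`, is new in its three-membered carbon ring of C6, C5 and the methylene carbon, and C5 now bears a hydroxyl group with the former H2 on O7.

Counted from the minimum at the reactant end of the path: electronic energies, gas phase, geometries from B3LYP-D3(BJ)/def2-SVP throughout. From M06-2X/def2-TZVP to ωB97M-V/def2-TZVP this step's barrier goes from 61.6 kcal/mol to 64.1 kcal/mol: by +2.5 kcal/mol. The 178 steps of its class computed alike show +0.4 kcal/mol in the median for that change, eight of ten between -0.5 kcal/mol and +2.2 kcal/mol: this step lies over the upper end of that span. +0.4 kcal/mol: so small is the class's median move between M06-2X/def2-TZVP and ωB97M-V/def2-TZVP; for a next step of this class computed alike the allowance is what matters, 1.8 kcal/mol around the barrier at M06-2X/def2-TZVP with the median added; eight of ten or more of the counted steps lay inside. If nothing is added, this step's barrier at M06-2X/def2-TZVP is 2.5 kcal/mol off the one at ωB97M-V/def2-TZVP; the sum with the median, 62.0 kcal/mol, is 2.1 kcal/mol off, outside the allowance. This step is one of the 178 steps counted.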